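`C[CH:2]=[O:6].C[CH:5]=[O:8]`

Look at the two reactions as drawn before you think about any energy. In both, acetaldehyde, `CC=O`, brings the carbonyl group made of C5 and O8. The other aldehyde brings C2 and O6, and a ring of four atoms closes in the product. The bond C2-O8 forms, and the bond C5-O6 forms, while each carbonyl bond drops to a single bond. What is changed? Only the group on C2, an atom that itself gains a bond. In `[H]/N=C(/N)[CH:2]=[O:6].C[CH:5]=[O:8]>>[H]/N=C(/N)[CH:2]1[O:6][CH:5](C)[O:8]1` this group is carbamimidoyl, a carbon with a double bond to one nitrogen and an amino group beside it. In `C[CH:2]=[O:6].C[CH:5]=[O:8]>>C[C@@H:2]1[O:6][C@H:5](C)[O:8]1` it is methyl, and the two aldehydes are then the same molecule.

What would you say from the structures alone? The forecaster reasoned that the barrier would depend on how readily one carbonyl carbon accepts the oxygen of the other aldehyde. It thought that a methyl group should push electron density toward C2 and make it a poorer acceptor. The forecaster argued that the conjugated carbon-nitrogen double bond would pull density away from C2, and that the group could spread out the developing charge. The forecaster also thought that conjugation would be partly given up on the way to the ring. On balance it expected the carbamimidoyl member to have the lower barrier.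

A word on conventions: barriers are counted from the complex of the two partners; unless something else is named they are given in electronic energy, in the gas phase, at ωB97M-V/def2-TZVP//B3LYP-D3(BJ)/def2-SVP. On the order of the two members, the blind forecast that the carbamimidoyl member would have the lower barrier does not hold: the barrier in electronic energy above the complex of the two partners at ωB97M-V/def2-TZVP//B3LYP-D3(BJ)/def2-SVP in the gas phase for the carbamimidoyl member, 42.6 kcal/mol, is higher than that for the methyl member, 41.0 kcal/mol. As for the size of the difference, the blind forecast of 3.0 kcal/mol for the gap by which the carbamimidoyl member would lie below the other, both barriers taken in electronic energy above the complex of the two partners at ωB97M-V/def2-TZVP//B3LYP-D3(BJ)/def2-SVP in the gas phase, came out 4.6 kcal/mol too large. Set side by side, the barrier in electronic energy above the complex of the two partners at ωB97M-V/def2-TZVP//B3LYP-D3(BJ)/def2-SVP in the gas phase of the carbamimidoyl member lies 1.6 kcal/mol above that of the methyl member.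

Now go to the two transition states, where the reacting atoms form a ring of four atoms. The group stands on C2. Which bond do you ask about at once? The one to C2, and here C2-O8 at the transition state of the methyl member, 1.86 Å, is longer than that bond at the transition state of the carbamimidoyl member, 1.80 Å. For the other new bond, C5-O6 at the transition state of the carbamimidoyl member, 1.90 Å, is longer than O6-C5 at the transition state of the methyl member, 1.86 Å. Within the methyl member, C2-O8 and O6-C5 are about equally far along at the transition state of the methyl member. Where along the path do the saddle points lie? The computed answer is that the transition state is central in both members.

Charges come next, and you need to know that the charges are IAO charges and the bond orders are of Wiberg's kind, in the IAO basis, at B3LYP-D3(BJ)/def2-SVP. On the substituted carbon, the charge on C2 at the transition state of the methyl member, 0.34 e, is more positive than that at the transition state of the carbamimidoyl member, 0.29 e. Across the ring, the two members are about the same in the charge on O6 and the charge on C5, all at the transition state. And where does the step end? In the calculation, the reaction energy in electronic energy between the minima at the two ends of the path at ωB97M-V/def2-TZVP//B3LYP-D3(BJ)/def2-SVP in the gas phase for the methyl member, 3.4 kcal/mol, is lower than that for the carbamimidoyl member, 5.2 kcal/mol.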